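`CC(=O)OC[N+:5](=[CH2:3])[B-:7](F)(F)[CH2:4]/[CH:9]=[CH:2]/C`

C2-C3 has to be made and C4-B7 has to be broken in `CC(=O)OC[N+:5](=[CH2:3])[B-:7](F)(F)[CH2:4]/[CH:9]=[CH:2]/C>>CC(=O)OC[N:5]([CH2:3][C@H:2](C)[CH:9]=[CH2:4])[B:7](F)F`. The step drawn here, read from left to right, is a transfer of the allyl group from boron to the imine carbon within the adduct of an allylborane with an imine, over a ring of six, giving an aminoborane. In the reactant `[CH2:3]=[N+:5](COC(C)=O)[B-:7](F)(F)[CH2:4]/[CH:9]=[CH:2]/C`, N5 carries a formal positive charge and B7 a formal negative one. N5 is double-bonded to the methylene carbon C3 and also bears the acetoxymethyl group. B7 bears two fluorines and a chain of four carbons: C4 is a methylene, C9 and C2 are joined by a trans double bond, and C2 carries a methyl group. The new bond C2-C3 joins the methyl-bearing alkene carbon to the methylene carbon on N5. As C4-B7 breaks, C2-C9 drops to a single bond, C9-C4 rises to a double bond, and N5-C3 drops to a single bond. At the saddle point, C2, C3, N5, B7, C4 and C9 form a ring in a boat shape. In the product `[CH2:4]=[CH:9][C@@H:2](C)[CH2:3][N:5](COC(C)=O)[B:7](F)F`, C2 is a stereocentre bearing a methyl group, a hydrogen, C3 and the vinyl group made of C9 and C4; N5 and B7 have no formal charge, and B7 has three neighbours, its two fluorines and N5. Gas phase, electronic energies, barriers from the reactant at its lowest located minimum; the geometries come from B3LYP-D3(BJ)/def2-SVP. From M06-2X/def2-TZVP to ωB97M-V/def2-TZVP this step's barrier goes from 12.8 kcal/mol to 13.9 kcal/mol: by +1.1 kcal/mol. The moves of 192 steps computed alike in its class have the median +0.9 kcal/mol; eight of ten moves range from +0.5 kcal/mol to +1.2 kcal/mol: this step lies inside that span. The class's median added to the barrier at M06-2X/def2-TZVP estimates the barrier at ωB97M-V/def2-TZVP for a next step computed alike, 0.4 kcal/mol being the allowance: for eight of ten or more of the counted steps the allowance was enough. Left as they are, this step's two barriers are 1.1 kcal/mol apart; after the median is added the sum, 13.7 kcal/mol, stands 0.2 kcal/mol away, within the allowance. The 192 steps counted include this step.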